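The bonds at issue in `N#C[C:2]1(C#N)[CH2:3][N:7]1c1ccc(-c2ccoc2)cc1>>N#C[C-:2](C#N)[N+:7](c1ccc(-c2ccoc2)cc1)=[CH2:3]` are C2-C3, which breaks, and N7-C3, which rises to a double bond; no new bond forms. The reactant is an aziridine, a three-membered ring of two carbons and one nitrogen. In it, C2 carries two cyano groups, C3 is a methylene end with two hydrogens, and N7 carries a para-substituted phenyl ring whose far end bears a furan ring, joined through a carbon that is not adjacent to the oxygen. C2, C3 and N7 make up the ring as drawn. On the product side that ring is gone. C2 and N7 remain bonded, and C3 hangs on N7 alone, so an open chain runs from C2 through N7 to C3. The drawing puts a formal negative charge on C2 and a formal positive charge on N7, so the product, an azomethine ylide, is neutral overall and carries separated formal charges. The reactant as drawn has no formal charges. The furan ring, the phenyl ring and both cyano groups are drawn the same on the two sides of the arrow, and N7 stays attached to the phenyl ring. The structures give the bonds and leave open one question: how high does the saddle point between them lie?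

No structure was relaxed in a solvent: each number there rests on single points at the gas-phase geometries and is set against the gas phase; energies are electronic, at B3LYP-D3(BJ)/def2-SVP, the barrier counted from the minimum at the reactant end of the path; 0.5 kcal/mol or less counts as about the same. The calculation finds a barrier of 24.0 kcal/mol in the gas phase. This saddle point links the closed aziridine with the open chain through C2, N7 and C3. For acetonitrile, the conductor-like model lowers the barrier by 1.8 kcal/mol; SMD lowers it by 1.6 kcal/mol. For toluene, the conductor-like model lowers the barrier by 0.8 kcal/mol; SMD lowers it by 1.2 kcal/mol. Acetonitrile leaves the barrier 1.0 kcal/mol below where toluene leaves it, both in the conductor-like model. As drawn, C2 keeps both of its cyano groups on the two sides of the arrow. By charge is meant the IAO charge. The labelled atoms are C2, the ring carbon with the two cyano groups, C3, the methylene carbon, and N7, the nitrogen with the phenyl ring; at them C2-C3 breaks and N7-C3 rises to a double bond. At the transition state the labelled atoms bear 0.14 e less charge, signs aside, than at the reactant end of the path. In every 100 steps computed alike whose labelled atoms bear over 0.10 e less charge, signs aside, at the transition state, acetonitrile in the conductor-like model lowers the barrier in 31, raises it in 34 and leaves it about the same in 35: this step belongs to the 31 with the lower barrier; in SMD acetonitrile lowers this step's barrier. With the geometries unchanged, a better level, ωB97M-V/def2-TZVP, gives this step a gas-phase barrier of 32.1 kcal/mol.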